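How far along its path does the saddle point of this step lie, and does the step go with its class?

Let us begin at the reactant end of the path, before any bond has started to change, with the two partners still apart in our minds. The whole step, with its reacting atoms labelled, is `FC(F)c1ccc([C:5]#[N+:9][S-:4])cc1.Br[C:3]#[CH:1]>>FC(F)c1ccc(-[c:5]2[n:9][s:4][c:3](Br)[cH:1]2)cc1`. As drawn, from left to right, this step is a 1,3-dipolar cycloaddition of a nitrile sulfide to an alkyne.

Take the nitrile sulfide, `FC(F)c1ccc([C:5]#[N+:9][S-:4])cc1`, on its own. Its reacting part is a chain of three atoms, running C5, N9, S4. C5 is joined to N9 by a triple bond. N9 carries a formal plus charge, S4 carries a formal minus charge, and S4 stands at the end of the chain with no other neighbour. N9 bears no group of its own. C5 bears a benzene ring, and that ring carries a difluoromethyl group para to C5.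

Now take the alkyne, `[CH:1]#[C:3]Br`. It has two carbons, C1 and C3, joined by a triple bond. C3 bears bromine and C1 bears hydrogen.

Read across to the product, `FC(F)c1ccc(-[c:5]2[cH:1][c:3](Br)[s:4][n:9]2)cc1`. Two bonds form. C5-C1 joins the aryl-bearing end of the chain to the hydrogen-bearing carbon of the alkyne. S4-C3 joins the sulfur end of the chain to the bromine-bearing carbon. No bond breaks as drawn. C5-N9 and C1-C3 go down in order: each is drawn triple in the reactants and each is a ring bond in the product.

The product holds a five-membered ring with nitrogen and sulfur side by side, and its drawing has no formal charges. Walking round that ring from C5, you pass N9, S4, C3 and C1, and then you are back at C5. The groups stay where they were. The aryl ring, with its difluoromethyl group, sits on C5. Bromine sits on C3, next to S4. Hydrogen sits on C1, between C3 and C5. So, of the four atoms that take up the new bonds, C5 carries the aryl ring, C1 carries hydrogen, C3 carries bromine, and S4 carries no group at all.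

Energies are electronic, at B3LYP-D3(BJ)/def2-SVP in the gas phase, counted from the complex of the two partners; how far a bond has come means the share made of its change in Wiberg bond order between the path's two ends. This step's barrier is 15.6 kcal/mol and its reaction energy -77.3 kcal/mol. The saddle point has C5-C1 at 2.33 Å (bond order 0.22) and S4-C3 at 2.77 Å (bond order 0.20). On the mean the two forming bonds have come 18% of their way at the saddle point; the 205 steps of its class computed alike show a median of 18%, eight of ten between 16% and 20%: this step lies inside that span. Cut in two at their median reaction energy, -75.4 kcal/mol, these steps part so: the more downhill half has its saddle points at a median of 17%, the other half at 19%: in this class the bonds have come less far at the saddle points of the more downhill steps; this step is of the more downhill half. Three classes, computed alike and ordered by their median reaction energies, each with that median and, behind it, the median of how far the bonds have come at its saddle points: this step's own class, 205 steps: -75.4 kcal/mol, 18%; 299 steps of the kind a 1,3-dipolar cycloaddition of a sulfine (a thiocarbonyl oxide) to an alkene: -30.6 kcal/mol, 37%; 74 steps of the kind a loss of dinitrogen from a 2,5-disubstituted tetrazole to a nitrile imine: +20.4 kcal/mol, 68%. On a next step of this step's class allow for 2 points to either side of the class's median: eight of ten or more of its steps lie within that; less far the more downhill that next step is. With the geometries unchanged, a better level, ωB97M-V/def2-TZVP, gives this step a reaction energy of -86.3 kcal/mol. At ωB97M-V/def2-TZVP the median reaction energy for this step's class would be about -83 kcal/mol in place of -75.4 kcal/mol. At ωB97M-V/def2-TZVP the median reaction energy for the 1,3-dipolar cycloaddition of a sulfine to an alkene would be about -27 kcal/mol in place of -30.6 kcal/mol.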